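`COC(=O)CC[S:6]C.CC(=O)[CH2:3][Br:4]`

How high is the barrier of this step, when one saddle point seems to be quoted with so many different numbers?

Start with what the drawing shows. The sulfur S6 of `COC(=O)CCSC` carries a methyl group and a chain of two methylenes that ends in a methyl ester. The carbon C3 of `CC(=O)[CH2:3][Br:4]` is a methylene that stands between a ketone carbonyl and Br4.

The whole change is this: `COC(=O)CC[S:6]C.CC(=O)[CH2:3][Br:4]>>COC(=O)CC[S@@+:6](C)[CH2:3]C(C)=O.[Br-:4]`

S6-C3 forms and C3-Br4 breaks in the same step. Both reactants are neutral, while the product side has a positively charged sulfur and a bromide anion.

The step drawn here, read from left to right, is a bimolecular alkylation of a sulfide by an alkyl halide to a sulfonium salt.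

From these structures one could estimate the height without any computer. The forecaster thought the ester group at the far end of the chain would change little. It reasoned that attack on C3 from the back should be open, since C3 is primary. The forecaster expected the neighbouring carbonyl to help by taking electron density into its pi system. It expected bromide to leave readily. Its barrier was expected to come a little below that of a plain alkyl bromide with a sulfide. For the end of the step, the forecaster reasoned that neutral molecules giving ions would depend on the polar continuum. It expected the ions to end below the reactants. It reasoned that a weak sulfur-carbon bond and the cost of separating charge would limit that gain.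

Now for the numbers, and first for what they refer to. The level is ωB97M-V/def2-TZVP//B3LYP-D3(BJ)/ma-def2-SVP (with p functions on hydrogen) in a conductor-like polarizable continuum model of acetonitrile and the energies are given in electronic energy, unless something else is named; a barrier is counted from the separated molecules; the geometries were optimised in that medium too.

The calculation finds a barrier of 14.3 kcal/mol in electronic energy above the separated molecules at ωB97M-V/def2-TZVP//B3LYP-D3(BJ)/ma-def2-SVP (with p functions on hydrogen) in a conductor-like polarizable continuum model of acetonitrile.

The blind forecast of 17.0 kcal/mol for the barrier in electronic energy above the separated molecules at ωB97M-V/def2-TZVP//B3LYP-D3(BJ)/ma-def2-SVP (with p functions on hydrogen) in a conductor-like polarizable continuum model of acetonitrile lies 2.7 kcal/mol over the calculated value.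

That figure is the bare electronic energy, and other kinds of energy can be read at the same saddle point. Zero-point energy is the vibrational energy that a molecule keeps even in its lowest state. With that term included, the step has a barrier of 14.7 kcal/mol in electronic energy with zero-point energy above the separated molecules at ωB97M-V/def2-TZVP//B3LYP-D3(BJ)/ma-def2-SVP (with p functions on hydrogen) in a conductor-like polarizable continuum model of acetonitrile. The next kind is enthalpy, which gives a barrier of 14.9 kcal/mol in enthalpy above the separated molecules at ωB97M-V/def2-TZVP//B3LYP-D3(BJ)/ma-def2-SVP (with p functions on hydrogen) in a conductor-like polarizable continuum model of acetonitrile.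

From here on the quoted number depends on two further choices. The harmonic treatment gives a barrier of 26.4 kcal/mol in free energy (harmonic, 1 atm) above the separated molecules at ωB97M-V/def2-TZVP//B3LYP-D3(BJ)/ma-def2-SVP (with p functions on hydrogen) in a conductor-like polarizable continuum model of acetonitrile. Handling the low modes the other way gives a barrier of 27.9 kcal/mol in free energy (low modes after Grimme, 1 atm) above the separated molecules at ωB97M-V/def2-TZVP//B3LYP-D3(BJ)/ma-def2-SVP (with p functions on hydrogen) in a conductor-like polarizable continuum model of acetonitrile. The remaining choice is the standard state. In the molar standard state, the harmonic treatment gives a barrier of 24.5 kcal/mol in free energy (harmonic, 1 M) above the separated molecules at ωB97M-V/def2-TZVP//B3LYP-D3(BJ)/ma-def2-SVP (with p functions on hydrogen) in a conductor-like polarizable continuum model of acetonitrile. The same standard state with the other handling of the low modes gives a barrier of 26.0 kcal/mol in free energy (low modes after Grimme, 1 M) above the separated molecules at ωB97M-V/def2-TZVP//B3LYP-D3(BJ)/ma-def2-SVP (with p functions on hydrogen) in a conductor-like polarizable continuum model of acetonitrile.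

One thing can still be varied, the method applied to the same structures.

The barrier in electronic energy above the separated molecules in a conductor-like polarizable continuum model of acetonitrile, always with the saddle point and the minima on both sides as optimised at B3LYP-D3(BJ)/ma-def2-SVP (with p functions on hydrogen), comes to 6.6 kcal/mol at B3LYP-D3(BJ)/ma-def2-SVP (with p functions on hydrogen), 13.6 kcal/mol at M06-2X/def2-TZVP, 15.8 kcal/mol at ωB97X-D/def2-TZVP and 14.3 kcal/mol at ωB97M-V/def2-TZVP.

Where does the step lead?

The path ends with a -6.6 kcal/mol reaction energy in electronic energy between the minima at the two ends of the path at ωB97M-V/def2-TZVP//B3LYP-D3(BJ)/ma-def2-SVP (with p functions on hydrogen) in a conductor-like polarizable continuum model of acetonitrile.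

The geometry's own method finds a -6.0 kcal/mol reaction energy in electronic energy between the minima at the two ends of the path at B3LYP-D3(BJ)/ma-def2-SVP (with p functions on hydrogen) in a conductor-like polarizable continuum model of acetonitrile.

The separated species show a -6.7 kcal/mol reaction energy in electronic energy between the separate, relaxed molecules of the two sides at ωB97M-V/def2-TZVP//B3LYP-D3(BJ)/ma-def2-SVP (with p functions on hydrogen) in a conductor-like polarizable continuum model of acetonitrile.

On the reaction energy, the blind forecast of -6.0 kcal/mol for the reaction energy in electronic energy between the separate, relaxed molecules of the two sides at ωB97M-V/def2-TZVP//B3LYP-D3(BJ)/ma-def2-SVP (with p functions on hydrogen) in a conductor-like polarizable continuum model of acetonitrile lies 0.7 kcal/mol over the calculated value and counts as a hit.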